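In `CC(=O)[N-:3][N+:2](C)=[CH2:7]` the acetyl group sits on N3, which carries the negative formal charge. Next to it stands N2, with the positive formal charge and a methyl group, and N2 is double-bonded to the methylene end C7. In `N#CC[CH:1]=[CH2:9]` the double bond runs between C1 and C9: C9 is a bare methylene end, and C1 bears the cyanomethyl group.

Which atoms can join up? N3 and C7 each have to reach a carbon of the double bond, and there are two ways to pair them. In one pairing, C7-C9 forms and N3-C1 forms, and the substituted carbon ends up on nitrogen: `CC(=O)[N-:3][N+:2](C)=[CH2:7].N#CC[CH:1]=[CH2:9]>>CC(=O)[N:3]1[N:2](C)[CH2:7][CH2:9][C@@H:1]1CC#N`. In the other, C7-C1 forms and N3-C9 forms, and the substituted carbon ends up on carbon: `CC(=O)[N-:3][N+:2](C)=[CH2:7].N#CC[CH:1]=[CH2:9]>>CC(=O)[N:3]1[N:2](C)[CH2:7][C@@H:1](CC#N)[CH2:9]1`. On every path C7-N2 drops to a single bond, and C1-C9 drops to a single bond.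

Each pairing comes in an exo and an endo shape, which gives four paths: the exo substituted carbon at nitrogen path, the endo substituted carbon at nitrogen path, the endo substituted carbon at carbon path and the exo substituted carbon at carbon path. Two questions are open. How far have the new bonds come at each transition state? And what barrier does each path have?

Take the bonds. Throughout, the bond orders are of Wiberg's kind, in the IAO basis, at B3LYP-D3(BJ)/def2-SVP.

On the nitrogen pairing, the optimised structure has C7-C9 at 2.18 Å and N3-C1 at 2.30 Å at the transition state of the exo substituted carbon at nitrogen path. C7-C9 stands at 38% of its change in bond order, and N3-C1 stands at 28% of its change in bond order. Next comes C7-C9 at 2.17 Å and N3-C1 at 2.30 Å at the transition state of the endo substituted carbon at nitrogen path. C7-C9 stands at 39% of its change in bond order, and N3-C1 stands at 29% of its change in bond order.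

On the carbon pairing, the saddle point shows C7-C1 at 2.25 Å and N3-C9 at 2.20 Å at the transition state of the endo substituted carbon at carbon path. C7-C1 stands at 34% of its change in bond order, and N3-C9 stands at 32% of its change in bond order. Then comes C7-C1 at 2.28 Å and N3-C9 at 2.23 Å at the transition state of the exo substituted carbon at carbon path. C7-C1 stands at 33% of its change in bond order, and N3-C9 stands at 31% of its change in bond order.

How high is each barrier? All four paths start from the same separated molecules. For what comes now, energies are given in electronic energy at ωB97M-V/def2-TZVP//B3LYP-D3(BJ)/def2-SVP in the gas phase, unless something else is named, and a barrier is counted from the separated molecules. In rising order of the barrier in electronic energy above the separated molecules at ωB97M-V/def2-TZVP//B3LYP-D3(BJ)/def2-SVP in the gas phase: the exo substituted carbon at nitrogen path, 9.0 kcal/mol; the endo substituted carbon at carbon path, 11.3 kcal/mol, and the endo substituted carbon at nitrogen path, 11.6 kcal/mol, and the exo substituted carbon at carbon path, 11.6 kcal/mol, about the same.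

Which path does the calculation favour, and by how much? In the calculation, the exo substituted carbon at nitrogen path is favoured over the endo substituted carbon at carbon path, of the paths computed. Between these two, the barrier in electronic energy above the separated molecules at ωB97M-V/def2-TZVP//B3LYP-D3(BJ)/def2-SVP in the gas phase of the endo substituted carbon at carbon path lies 2.3 kcal/mol above that of the exo substituted carbon at nitrogen path. Beside the exo substituted carbon at carbon path, the barrier in electronic energy above the separated molecules at ωB97M-V/def2-TZVP//B3LYP-D3(BJ)/def2-SVP in the gas phase of the exo substituted carbon at nitrogen path lies 2.6 kcal/mol below that of the exo substituted carbon at carbon path. Beside the endo substituted carbon at nitrogen path, the barrier in electronic energy above the separated molecules at ωB97M-V/def2-TZVP//B3LYP-D3(BJ)/def2-SVP in the gas phase of the exo substituted carbon at nitrogen path lies 2.6 kcal/mol below that of the endo substituted carbon at nitrogen path.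

What sets the transition states apart? Where do they stand on their paths? The transition state is early in all four paths.

How do the two new bonds stand to each other on the carbon pairing? C7-C1 and N3-C9 are about equally far along at the transition state of the exo substituted carbon at carbon path, and at the transition state of the endo substituted carbon at carbon path, C7-C1 and N3-C9 are about equally far along.

What lies at the end of each path? The nitrogen pairing closes to `CC(=O)N1[C@@H](CC#N)CCN1C` on the exo path and to `CC(=O)N1[C@H](CC#N)CCN1C` on the endo path, and the carbon pairing gives `CC(=O)N1C[C@H](CC#N)CN1C` on both. The products shown for the nitrogen pairing are mirror images, but the hand drawn is arbitrary: each path gives both enantiomers of its product. What reaction energy goes with each path? In rising order of the reaction energy in electronic energy between the separate, relaxed molecules of the two sides at ωB97M-V/def2-TZVP//B3LYP-D3(BJ)/def2-SVP in the gas phase: the endo substituted carbon at nitrogen path, -52.2 kcal/mol, and the exo substituted carbon at nitrogen path, -52.2 kcal/mol, about the same; the endo substituted carbon at carbon path, -48.8 kcal/mol, and the exo substituted carbon at carbon path, -48.8 kcal/mol, about the same.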